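As drawn, `CC(=O)O/[CH:3]=[CH:8]/[O:2][CH2:5][CH:9]=[CH2:7]` is a chain in which O2 links a vinyl unit, C3 and C8, to an allyl unit, C5, C9 and C7. C3 carries an acetoxy group. The allyl carbons carry only hydrogen.

What must change to reach `CC(=O)O[C@@H:3]([CH2:7][CH:9]=[CH2:5])[CH:8]=[O:2]`? C3-C7 forms and O2-C5 breaks. C8-O2 rises to a double bond, and so does C5-C9. C3-C8 drops to a single bond, and so does C9-C7. At the saddle point the reacting atoms form a ring of six atoms, in a chair shape.

How high should the climb be? The forecaster reasoned that the acetoxy oxygen on C3 would polarize the saddle point somewhat. It thought that this would put the barrier slightly under that of the unsubstituted parent ether. The allyl side was expected to add nothing.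

How much energy should be released? The forecaster argued that gaining a carbonyl double bond at the price of a carbon-carbon pi bond and a carbon-oxygen single bond would make the step clearly favourable. It reasoned that the reactant would give up conjugation when C3 becomes saturated, so that the release should be smaller than in the unsubstituted case.

A convention comes before any number: energies are given in electronic energy at ωB97M-V/def2-TZVP//B3LYP-D3(BJ)/def2-SVP in the gas phase, unless something else is named, and a barrier is counted from the reactant at its lowest located minimum. On these terms the calculation gives a barrier in electronic energy above the reactant at its lowest located minimum at ωB97M-V/def2-TZVP//B3LYP-D3(BJ)/def2-SVP in the gas phase that comes to 29.2 kcal/mol. The blind forecast of 27.0 kcal/mol for the barrier in electronic energy above the reactant at its lowest located minimum at ωB97M-V/def2-TZVP//B3LYP-D3(BJ)/def2-SVP in the gas phase was 2.2 kcal/mol too low. The optimised structures of the two sides yield a -21.4 kcal/mol reaction energy in electronic energy between the separate, relaxed molecules of the two sides at ωB97M-V/def2-TZVP//B3LYP-D3(BJ)/def2-SVP in the gas phase. As for this energy of reaction, the blind forecast of -17.0 kcal/mol for the reaction energy in electronic energy between the separate, relaxed molecules of the two sides at ωB97M-V/def2-TZVP//B3LYP-D3(BJ)/def2-SVP in the gas phase was 4.4 kcal/mol too high.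

What does the kind of energy do to the barrier? With vibrations included, going from electronic energy to electronic energy with zero-point energy at B3LYP-D3(BJ)/def2-SVP in the gas phase lowers the barrier, counted from the reactant at its lowest located minimum, by 1.4 kcal/mol. Next, going from electronic energy to enthalpy at B3LYP-D3(BJ)/def2-SVP in the gas phase lowers the barrier, counted from the reactant at its lowest located minimum, by 1.9 kcal/mol. The free energy of activation is the difference in free energy between the saddle point and the reactant, with thermal and entropic terms counted on both. For this step there is a barrier in free energy (harmonic, 1 atm) above the reactant at its lowest located minimum at ωB97M-V/def2-TZVP//B3LYP-D3(BJ)/def2-SVP in the gas phase that comes to 28.1 kcal/mol. Treating the low modes separately and changing the standard state leaves a barrier in free energy (low modes after Grimme, 1 M) above the reactant at its lowest located minimum at ωB97M-V/def2-TZVP//B3LYP-D3(BJ)/def2-SVP in the gas phase that comes to 28.3 kcal/mol.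

What do other levels give on the same geometries? Side by side, the barrier in electronic energy above the reactant at its lowest located minimum in the gas phase, always with the saddle point and the minima on both sides as optimised at B3LYP-D3(BJ)/def2-SVP, comes to 23.7 kcal/mol at B3LYP-D3(BJ)/def2-SVP, 29.2 kcal/mol at M06-2X/6-31G(d), 26.4 kcal/mol at PBE0-D3(BJ)/def2-SVP, 29.5 kcal/mol at ωB97X-D/def2-TZVP and 29.2 kcal/mol at ωB97M-V/def2-TZVP.

What does a surrounding medium do? For the one solvent, going from the gas phase to the SMD (solvation model based on density) continuum model of toluene at B3LYP-D3(BJ)/def2-SVP, in electronic energy, moves the barrier, counted from the reactant at its lowest located minimum, by 0.7 kcal/mol, which counts as about the same. For the other, going from the gas phase to the SMD (solvation model based on density) continuum model of acetonitrile at B3LYP-D3(BJ)/def2-SVP, in electronic energy, moves the barrier, counted from the reactant at its lowest located minimum, by 0.9 kcal/mol, which counts as about the same.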